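Student: When these two molecules join into a ring, what happens along the way, and in what sequence do the bonds change?

Let us begin with what the drawings show. One partner is `C/[N+:3]([CH2-:1])=[CH:9]/C#N`. Its nitrogen N3 carries a formal positive charge and three carbon neighbours: a methyl group, the methylene carbon C1 with a formal negative charge, and C9, which is drawn with a double bond to N3 and bears a cyano group. The other partner is `CC(=O)N[CH:4]=[CH2:8]`. Here C4 and C8 share a double bond; C8 is an unsubstituted methylene end, while C4 carries the nitrogen of an acetamide group. The product is `CC(=O)N[C@H:4]1[C@@H:9](C#N)[N:3](C)[CH2:1][CH2:8]1`, a saturated five-membered ring in which the cyano group and the acetamide nitrogen stand on neighbouring ring carbons.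

Comparing the two sides tells us which bonds are involved. C9-C4 forms, and C1-C8 forms. C4-C8 drops to a single bond, and so does N3-C9. The shape of the transition state in the calculation is exo.

That leaves several things which the drawings do not tell us. Where along the path does the transition state lie? How high is the barrier? Do the two new bonds change together, or one after the other? We can answer these by walking along the path from the reactant end to the product end.

Two conventions before any number appears. For the energies, the level is B3LYP-D3(BJ)/def2-SVP in the gas phase and the energies are given in electronic energy, unless something else is named; a barrier is counted from the complex of the two partners. For the bonding, by bond order is meant the Wiberg bond order in the IAO basis, by charge the IAO charge.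

Now to the climb. The things to watch are the two gaps between the partners, from C9 to C4 and from C1 to C8, and the energy that goes with them. In the calculation, at 25% of the stretch of the path in which the bonds change the electronic energy at B3LYP-D3(BJ)/def2-SVP in the gas phase is 5.6 kcal/mol above the complex of the two partners, with C9-C4 at 2.82 Å (bond order 0.14), C1-C8 at 2.28 Å (0.29).

Where is the top of the path? The computed answer is that the transition state lies at 29% of the stretch of the path in which the bonds change. The height found there is a barrier of 5.8 kcal/mol in electronic energy above the complex of the two partners at B3LYP-D3(BJ)/def2-SVP in the gas phase. With the same geometries, a second functional gives a barrier of 9.0 kcal/mol in electronic energy above the complex of the two partners at ωB97M-V/def2-TZVP//B3LYP-D3(BJ)/def2-SVP in the gas phase.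

Beyond the top, keep your eye on the same two pairs of atoms and ask how each distance and each bond order stands on the product side of the path. There, at 75% of the stretch of the path in which the bonds change the electronic energy at B3LYP-D3(BJ)/def2-SVP in the gas phase is 17.1 kcal/mol below the complex of the two partners, with C9-C4 at 2.17 Å (bond order 0.58), C1-C8 at 1.58 Å (0.95).

Set the two positions side by side yourself and compare, pair by pair, the lengths and the bond orders. That brings us to your question about the sequence, and the analysis of the whole path settles it: along the path C1-C8 changes before C9-C4.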